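`C/[CH:5]=[CH:3]/[CH:8]=[CH2:1].C/[CH:2]=[CH:6]/C=O>>C[C@@H:5]1[CH:3]=[CH:8][CH2:1][C@H:6](C=O)[C@H:2]1C`

`C/[CH:5]=[CH:3]/[CH:8]=[CH2:1].C/[CH:2]=[CH:6]/[N+](=O)[O-]>>C[C@@H:5]1[CH:3]=[CH:8][CH2:1][C@H:6]([N+](=O)[O-])[C@H:2]1C`

The two reactions drawn here belong to one class: read from left to right, each is a Diels-Alder reaction.

One group separates the two drawings: the formyl member has a formyl group on C6, and the nitro member has a nitro group there, bonded through its nitrogen. Everything else is identical. Both members use the same diene, a chain of five carbons with double bonds C3-C5 and C1-C8, single bond C8-C3 between them, and a methyl group on C5. The partner in each is an alkene with its double bond at C6-C2, a methyl group on C2 and the varied group on C6.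

Two bonds form in both reactions: C1-C6 forms and C5-C2 forms. No bond breaks as drawn. C3-C5, C1-C8 and C6-C2 each drop to a single bond, and C8-C3 rises to a double bond. The varied group sits directly on C6, a reacting atom and one end of the new bond C1-C6. Each product is a six-membered carbon ring with its one double bond at C8-C3, a methylene at C1, methyl groups on C5 and C2, and on C6 the formyl group in the formyl member or the nitro group in the nitro member.

A barrier means, for both members, the height above the separated molecules; each structure is optimised at B3LYP-D3(BJ)/def2-SVP, and the harmonic frequencies are computed on it at the same level; which barrier is the lower is said only for gaps over 1.0 kcal/mol; the barriers are told at B3LYP-D3(BJ)/def2-SVP, in the gas phase, all of them; for the free energies every molecule counts as an ideal gas at 1 atm and 298.15 K; at the saddle point the two molecules move as one: of two molecules' translation and rotation only one molecule's is left, and the free energy counts that loss where the electronic energy does not. The members are compared by their endo transition states, and the exo ones are left out.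

The formyl member's barrier stands at 13.9 kcal/mol and the nitro member's at 11.7 kcal/mol in electronic energy: the two lie 2.2 kcal/mol apart, and the nitro member has the lower barrier.

In free energy, the formyl member has a barrier of 29.8 kcal/mol and the nitro member one of 27.7 kcal/mol; the nitro member's is the lower by 2.1 kcal/mol.

The barriers move by +15.9 kcal/mol for the formyl member and by +16.0 kcal/mol for the nitro member between electronic energy and free energy; taken as the nitro member's barrier less the formyl member's, the gap is -2.2 kcal/mol in electronic energy and -2.1 kcal/mol in free energy, a move of 0.1 kcal/mol.

Taking the counted pairs of the class together, 3,505 pairs of 3,749 reactions, the median size of a barrier's move is 15.0 kcal/mol, that of a gap's move 0.3 kcal/mol; 0.7 kcal/mol or less holds for eight of ten gaps; counted over the 2,051 pairs whose gap is called in electronic energy: the same order in free energy in 1,832, the other order in 1, too close to call in 218; the count holds this pair too.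

With a further pair of the class in view, carry the gap over from electronic energy to free energy unchanged and allow 0.7 kcal/mol, which covers eight cases of ten; a barrier by itself moves by 15.0 kcal/mol in the median, at least twice as far as a gap (0.3 kcal/mol); these numbers are on the change of the kind of energy alone, not on how true the harmonic treatment is.

This pair's gap moves by 0.1 kcal/mol, within the 0.7 kcal/mol that eight of ten keep; the order of the two holds, with the nitro member the lower in electronic energy as in free energy.

How often such an estimate holds was counted on some computed cases of the class; for further cases it may hold less often.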